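Which groups sit on the reacting atoms? The whole step reads `CC[C:1]#[N+:8][O-:3].C[C:4](C=O)=[CH2:5]>>CC[C:1]1=[N:8][O:3][C@@:4](C)(C=O)[CH2:5]1`. C1 bears an ethyl group and stands at one end of a triple bond to N8, which carries the positive charge and is joined to O3 with its negative charge. C4 carries a methyl group and an aldehyde group, and its double bond runs to C5, a methylene end.

What must change in the bonds? Two bonds form, C1-C5 and O3-C4. C5-C4 drops to a single bond, and C1-N8 goes from a triple to a double bond. In the drawn product, C1, N8, O3, C4 and C5 make up a ring of five atoms. The step drawn here, read from left to right, is a 1,3-dipolar cycloaddition of a nitrile oxide to an alkene.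

How high should the climb be? The forecaster reasoned that the aldehyde group should lower the orbital energy of the alkene and make it react more readily toward the nucleophilic end of the dipole. Its barrier should therefore lie below that of a plain alkene. It expected a cost at C4 from building a fully substituted centre there. The forecaster judged that the s-cis arrangement would bring the aldehyde oxygen near the approaching dipole and add a further cost.

And what should the step release? The forecaster reasoned that trading a pi bond of the alkene and a pi bond of the dipole for two sigma bonds in a ring should be exothermic. It expected part of that gain to be offset by the lost conjugation between aldehyde and alkene and by the price of the ring itself.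

Energies are given in electronic energy at ωB97M-V/def2-TZVP//B3LYP-D3(BJ)/def2-SVP in the gas phase and a barrier is counted from the separated molecules, unless something else is named.

So how high is the saddle point? The calculation gives a barrier that comes to 12.0 kcal/mol above the separated molecules, in electronic energy at ωB97M-V/def2-TZVP//B3LYP-D3(BJ)/def2-SVP in the gas phase. The blind forecast of 12.0 kcal/mol for the barrier in electronic energy above the separated molecules at ωB97M-V/def2-TZVP//B3LYP-D3(BJ)/def2-SVP in the gas phase proved exactly right, which counts as a hit.

From where else can the count start? The two partners also form a complex at the reactant end of the path, and from that minimum the path has a barrier that comes to 16.1 kcal/mol above the complex of the two partners, in electronic energy at ωB97M-V/def2-TZVP//B3LYP-D3(BJ)/def2-SVP in the gas phase. How far apart do the two zeros lie? Counted from the complex of the two partners the barrier in electronic energy at B3LYP-D3(BJ)/def2-SVP in the gas phase is 6.3 kcal/mol higher than counted from the separated molecules. The depth of the complex is no sharp number here: in a double-zeta basis close partners borrow each other's basis functions, and that lowers both the complex and the transition state by a few kcal/mol against the separated molecules.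

What happens when the geometries stay and the method changes? With the saddle point and the minima on both sides kept as optimised at B3LYP-D3(BJ)/def2-SVP, the barrier in electronic energy above the separated molecules in the gas phase comes to 6.6 kcal/mol at B3LYP-D3(BJ)/def2-SVP, 10.0 kcal/mol at B3LYP-D3(BJ)/def2-TZVP, 12.6 kcal/mol at M06-2X/6-311+G(d,p), 13.8 kcal/mol at ωB97X-D/def2-TZVP and 12.0 kcal/mol at ωB97M-V/def2-TZVP. Taken one at a time, going from B3LYP-D3(BJ)/def2-SVP to B3LYP-D3(BJ)/def2-TZVP//B3LYP-D3(BJ)/def2-SVP, in electronic energy in the gas phase, raises the barrier, counted from the separated molecules, by 3.4 kcal/mol. In the same way, going from B3LYP-D3(BJ)/def2-SVP to M06-2X/6-311+G(d,p)//B3LYP-D3(BJ)/def2-SVP, in electronic energy in the gas phase, raises the barrier, counted from the separated molecules, by 6.0 kcal/mol. Likewise, going from B3LYP-D3(BJ)/def2-SVP to ωB97X-D/def2-TZVP//B3LYP-D3(BJ)/def2-SVP, in electronic energy in the gas phase, raises the barrier, counted from the separated molecules, by 7.2 kcal/mol.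

What does a continuum around the molecules do to the count? Acetonitrile comes first: the barrier, counted from the separated molecules, rises by 1.3 kcal/mol on the way from the gas phase into a conductor-like polarizable continuum model of acetonitrile, at B3LYP-D3(BJ)/def2-SVP, in electronic energy. With the other model of that solvent, the barrier, counted from the separated molecules, moves by 0.8 kcal/mol on the way from the gas phase into the SMD (solvation model based on density) continuum model of acetonitrile, at B3LYP-D3(BJ)/def2-SVP, in electronic energy: the two values count as about the same. Toluene comes next: the barrier, counted from the separated molecules, moves by 0.7 kcal/mol on the way from the gas phase into a conductor-like polarizable continuum model of toluene, at B3LYP-D3(BJ)/def2-SVP, in electronic energy: the two values count as about the same. With its other model, the barrier, counted from the separated molecules, moves by 1.0 kcal/mol on the way from the gas phase into the SMD (solvation model based on density) continuum model of toluene, at B3LYP-D3(BJ)/def2-SVP, in electronic energy: the two values count as about the same.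

Where does the step lead? The step has a reaction energy of -43.0 kcal/mol between the minima at the two ends of the path, in electronic energy at ωB97M-V/def2-TZVP//B3LYP-D3(BJ)/def2-SVP in the gas phase. It also has a reaction energy of -33.6 kcal/mol between the minima at the two ends of the path, in electronic energy at B3LYP-D3(BJ)/def2-SVP in the gas phase. The two sides show a reaction energy of -47.1 kcal/mol between the separate, relaxed molecules of the two sides, in electronic energy at ωB97M-V/def2-TZVP//B3LYP-D3(BJ)/def2-SVP in the gas phase. The blind forecast of -41.0 kcal/mol for the reaction energy in electronic energy between the separate, relaxed molecules of the two sides at ωB97M-V/def2-TZVP//B3LYP-D3(BJ)/def2-SVP in the gas phase proved 6.1 kcal/mol too high.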